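Which bonds have to be made and which broken, named by their atom labels, when diazomethane and a terminal alkyne combine in `[CH2:4]=[N+:1]=[N-:5].N#Cc1cccc([C:8]#[CH:2])c1>>N#Cc1cccc([C:8]2=[CH:2][CH2:4][N:1]=[N:5]2)c1`?

As drawn, from left to right, this step is a 1,3-dipolar cycloaddition of a diazo compound to an alkyne.

C4-C2 and N5-C8 are the two new bonds on the product side. No pair of atoms bonded on the left stands apart on the right, and no bond is lost outright. C4-N1 drops to a single bond, and C2-C8 drops to a double bond. One reactant is diazomethane, a chain of three heavy atoms: C4 is a methylene end with two hydrogens, N1 in the middle has the formal positive charge, and N5 at the other end has the formal negative charge. The other reactant is a benzene ring with a cyano group and an alkyne group in meta positions; C8 is the alkyne carbon attached to that ring, and C2 is the terminal alkyne carbon with one hydrogen. The product is a five-membered ring of C8, C2, C4, N1 and N5 with no formal charges. In it C8 carries the cyanophenyl group and is bonded to N5, C2 carries one hydrogen, and C4 is a methylene group between C2 and N1.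

One set of geometries, optimised at B3LYP-D3(BJ)/def2-SVP, serves both levels; the energies are electronic, in the gas phase; each reaction energy is taken between the separate, relaxed molecules of the two sides. This step's reaction energy reads -56.6 kcal/mol at B3LYP-D3(BJ)/def2-SVP and -51.3 kcal/mol at B3LYP-D3(BJ)/def2-TZVP: a shift of +5.3 kcal/mol. In this class, with 479 steps counted, the median shift is +5.4 kcal/mol, with eight of ten between +4.5 kcal/mol and +7.5 kcal/mol; among those counted, this step lies inside that span. For a further step in this class, add 5.4 kcal/mol to its reaction energy at B3LYP-D3(BJ)/def2-SVP to estimate the one at B3LYP-D3(BJ)/def2-TZVP, usually to within 2.1 kcal/mol (how far that span reaches from its median); the margin tells how well the one level can stand in for the other in this class, not how accurate either is. For this step the rule yields -56.6 kcal/mol plus 5.4 kcal/mol, that is -51.2 kcal/mol; the calculation at B3LYP-D3(BJ)/def2-TZVP has -51.3 kcal/mol, a gap of 0.1 kcal/mol, inside the margin.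

How often such an estimate holds was counted on some computed cases of the class; for further cases it may hold less often.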